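Look at the groups on the reacting atoms in `C/[N:2]=[CH:1]/[N-:8][N+:6]#[C:7]c1cccc(F)c1>>C[n:2]1[cH:1][n:8][n:6][c:7]1-c1cccc(F)c1`. C7 carries a phenyl ring with fluorine meta to the point of attachment, and N2 carries a methyl group. The step drawn here, read from left to right, is a ring closure of an N-imidoyl nitrile imine to a 4H-1,2,4-triazole. What do you have on the left? An open chain: N2 is double-bonded to C1, which bears one hydrogen; C1 is joined to N8, which has the formal negative charge; N8 is joined to N6, which has the formal positive charge; and N6 is triple-bonded to C7. Which bond must form? C7-N2 forms and joins the two ends of the chain. As you draw the electrons round, C1-N2 drops to a single bond, N8-C1 rises to a double bond, and C7-N6 drops to a double bond. What do you get on the right? A five-membered ring with no formal charges, where N2 now bears C1, C7 and its methyl group, and C7 bears N2, N6 and the aryl ring. Both barriers are electronic energies in the gas phase, counted from the reactant at its lowest located minimum, on geometries from B3LYP-D3(BJ)/def2-SVP. This step's barrier reads 5.9 kcal/mol at B3LYP-D3(BJ)/def2-SVP and 4.6 kcal/mol at ωB97M-V/def2-TZVP, a move by -1.3 kcal/mol. Computed alike, 65 steps of its class show a median move of -1.1 kcal/mol; eight of ten of those steps lie between -1.8 kcal/mol and -0.8 kcal/mol: this step lies inside that span. The class's median added to the barrier at B3LYP-D3(BJ)/def2-SVP estimates the barrier at ωB97M-V/def2-TZVP for a next step computed alike, 0.7 kcal/mol being the allowance: for eight of ten or more of the counted steps the allowance was enough. With nothing added this step's barriers at B3LYP-D3(BJ)/def2-SVP and at ωB97M-V/def2-TZVP lie 1.3 kcal/mol apart; the class's median added gives a sum of 4.8 kcal/mol, 0.2 kcal/mol away: within the allowance. This step is one of the 65 steps counted.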